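At the reacting atoms of `[H]/N=[C:6](/C)[CH:4]=C.N[NH:1]N>>[H]/N=[C:6](/C)[N:1](N)N.C=[CH2:4]`, the drawing shows C6 as an imine carbon that carries a methyl group, a double bond to a nitrogen bearing one hydrogen, and a vinyl group attached through its inner carbon, C4; N1 is the central atom of triazane, an unbranched chain of three nitrogens, and carries two amino groups and the hydrogen H1. What changes in this step is this: a carbon-hydrogen bond forms, a carbon-nitrogen bond forms, a carbon-carbon bond breaks and a hydrogen-nitrogen bond breaks; the class of this step holds steps that start from two molecules, taken from a public data set and computed anew, that share one pattern of such changes with it. In the steps of one class the same bonds change and the same ones share an atom; the members have at most 10 non-hydrogen atoms. Two bonds break in the step and two form. C6-C4 breaks, which separates the vinyl group from the imine carbon, and N1-H1 breaks, which frees H1 from the central nitrogen. C4-H1 forms, which places H1 on the carbon cut from C6, and C6-N1 forms, which joins the central nitrogen to the imine carbon in the position the vinyl group held. At the saddle point the reacting atoms C6, C4, H1 and N1 form a ring of four atoms. Two molecules leave the step: ethene, `C=[CH2:4]`, whose carbon C4 now bears the former H1, and the amidine `[H]/N=[C:6](/C)[N:1](N)N`, whose N1 now bears C6 in place of H1. Electronic energies in the gas phase, barriers from the separated molecules; both levels on geometries from B3LYP-D3(BJ)/def2-SVP. Between B3LYP/def2-SVP and B3LYP-D3(BJ)/def2-SVP this step's barrier moves by -7.2 kcal/mol: from 74.5 kcal/mol to 67.3 kcal/mol. That move has a median of -6.2 kcal/mol in its class (90 steps computed alike) and runs from -7.7 kcal/mol to -4.5 kcal/mol in eight of ten: this step lies inside that span. The rule to carry over to a next step of this class computed alike: barrier at B3LYP/def2-SVP plus the class's median gives the barrier at B3LYP-D3(BJ)/def2-SVP, within 1.7 kcal/mol for eight of ten or more of the steps counted. With nothing added this step's barrier at B3LYP/def2-SVP lies 7.2 kcal/mol from the one at B3LYP-D3(BJ)/def2-SVP; the class's median brings it to 68.3 kcal/mol, which is 1.0 kcal/mol off: within the allowance. This step is itself among the 90 steps counted.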